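Question: follow the step `C/[C:1](c1ccccc1)=[S+:7]\[O-:8].FC(F)(F)[C:4]#[CH:9]>>C[C@@:1]1(c2ccccc2)[S:7][O:8][C:4](C(F)(F)F)=[CH:9]1` along its path from the two reactants to the five-membered ring and state the height of its barrier.

Answer: The ring in which the bonds change has five atoms: C1, S7, O8, C4 and C9. Three of them come from the first reactant, `C/[C:1](=[S+:7]\[O-:8])c1ccccc1`, and two from the second, `[CH:9]#[C:4]C(F)(F)F`. In the first, C1 carries a methyl group and a phenyl group and is doubly bonded to S7; S7 is singly bonded to O8, with a formal plus on S7 and a formal minus on O8. In the second, C4 carries the trifluoromethyl group and is triply bonded to C9, the terminal carbon with its one hydrogen. As drawn, from left to right, this step is a 1,3-dipolar cycloaddition of a sulfine (a thiocarbonyl oxide) to an alkyne.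

The drawn product `C[C@:1]1(c2ccccc2)[CH:9]=[C:4](C(F)(F)F)[O:8][S:7]1` tells which atoms meet. C1 is joined to C9, and O8 is joined to C4, the carbon with the trifluoromethyl group. So two bonds form, C1-C9 and O8-C4, and these two close the ring. C1-S7 drops to a single bond. The triple bond C9-C4 is drawn double in the ring, with C9 keeping its hydrogen. S7-O8 is drawn single on both sides. The formal plus and minus are gone from the drawing of the ring, and C1, now bonded to methyl, phenyl, S7 and C9, is a stereocentre.

Barriers are counted from the complex of the two partners; unless something else is named they are given in electronic energy, in the gas phase, at B3LYP-D3(BJ)/def2-SVP. By bond order is meant the Wiberg bond order in the IAO basis, by charge the IAO charge.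

Where does the transition state lie? The transition state comes at 39% of the stretch of the path in which the bonds change. What do the two forming bonds C1-C9 and O8-C4 look like there? At 39% of the stretch of the path in which the bonds change the electronic energy at B3LYP-D3(BJ)/def2-SVP in the gas phase is 16.3 kcal/mol above the complex of the two partners, with C1-C9 at 2.25 Å (bond order 0.31), O8-C4 at 2.08 Å (0.31). How high is the barrier of the step? The calculation finds a 16.3 kcal/mol barrier in electronic energy above the complex of the two partners at B3LYP-D3(BJ)/def2-SVP in the gas phase. Beside it stands a 22.7 kcal/mol barrier in electronic energy above the complex of the two partners at ωB97M-V/def2-TZVP//B3LYP-D3(BJ)/def2-SVP in the gas phase. How far have the forming bonds come at the transition state, measured by bond order? The two forming bonds have made 30% of their change in bond order at the transition state, on average: by that measure (under 40% early, over 60% late) it is early; where it lies on the way, in per cent of the stretch, is another measure. The path runs in one stage.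

Then the bonds C1-C9 and O8-C4 once more: at 97% of the stretch of the path in which the bonds change the electronic energy at B3LYP-D3(BJ)/def2-SVP in the gas phase is 34.7 kcal/mol below the complex of the two partners, with C1-C9 at 1.66 Å (bond order 0.94), O8-C4 at 1.41 Å (1.01). The point at 97% of that stretch is not the path's end: its energy stands 19.9 kcal/mol above the minimum at the product end of the path. The step has a reaction energy of -54.6 kcal/mol in electronic energy between the minima at the two ends of the path at B3LYP-D3(BJ)/def2-SVP in the gas phase. The def2-SVP basis is too small for the bonds of oxidised sulfur. On the same geometries the more reliable ωB97M-V/def2-TZVP gives this step a reaction energy of -48.1 kcal/mol.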